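Which bonds have to be made and broken, atom label by atom label, in `O=c1o[cH:5][c:7](F)[cH:1][cH:9]1.c1csc([C:6]#[CH:2])c1>>O=C1O[C@@H:5]2[C:7](F)=[CH:1][C@H:9]1[C:6](c1cccs1)=[CH:2]2`? As drawn, from left to right, this step is a Diels-Alder reaction of a 2-pyrone with an alkyne.

Two bonds form: C9-C6 and C5-C2. No bond in the drawing breaks outright, and the other changes are changes of bond order.

What is the molecule on the left? It is a six-membered ring of five carbons and one oxygen. The ring oxygen is bonded to the carbonyl carbon on one side and to C5 on the other. From C5 the ring runs on through C7 and C1 to C9, and C9 is bonded to the carbonyl carbon. These four carbons make up the diene: C7-C5 and C9-C1 are its double bonds, with C1-C7 as the single bond between them.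

What sits at these four atoms? C5 bears a hydrogen and the ring oxygen. C9 bears a hydrogen and the carbonyl carbon. C1 bears a hydrogen, and C7 bears fluorine, which places the fluorine on an inner carbon of the diene.

What is the molecule on the right? It is a terminal alkyne, with C6 and C2 joined by a triple bond. C2 bears a hydrogen. C6 bears a thiophene ring, a five-membered ring with one sulfur, attached through the carbon next to that sulfur.

How do the bond orders change? C6-C2 drops to a double bond. C7-C5 drops to a single bond, C9-C1 drops to a single bond, and C1-C7 rises to a double bond.

What is new in the product? It has a six-membered carbon ring made of C9, C6, C2, C5, C7 and C1, and the ester link from C9 to C5 bridges that ring. C5 and C9 are now saturated carbons with one hydrogen each, while fluorine on C7 and the thiophene ring on C6 both stand on double bonds.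

Counted from the separated molecules; in this class two molecules meet at the saddle point; all at B3LYP-D3(BJ)/def2-SVP, geometries and harmonic frequencies too, as ideal gases at 298.15 K and 1 atm each. Added here are the changes in zero-point energy and thermal enthalpy and the entropy term, which is minus the temperature times the change in entropy. 14.6 kcal/mol in electronic energy, 27.0 kcal/mol in free energy: a correction of +12.4 kcal/mol. The entropy term alone comes to +12.2 kcal/mol: at the saddle point two molecules move as one unit, and free motion has turned into vibration. Over 157 counted reactions of the class: a median of +13.5 kcal/mol, +12.4 kcal/mol to +14.8 kcal/mol for four in five; here it lies at the lower end of that range. For a further reaction of the class: its electronic barrier plus 13.5 kcal/mol, margin 1.3 kcal/mol: enough in at least four of five counted reactions. Here: 28.1 kcal/mol by the sum, 27.0 kcal/mol by the calculation: 1.1 kcal/mol apart, inside the margin. B3LYP-D3(BJ)/def2-SVP puts this step's electronic barrier too low: on the same geometries ωB97M-V/def2-TZVP gives 25.0 kcal/mol.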